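Let us start from what is on the board: `N#C[C:5](=[CH2:2])[CH2:1][N:6]=[N+:4]=[N-:9]>>N#C[C:5]([CH2:2][N:9]=[N+:4]=[N-:6])=[CH2:1]`. The cyano group sits on C5, the middle carbon of the three-carbon unit. C1 is a methylene end that carries the azide through N6, and C2 is a methylene end that is doubly bonded to C5. At the far end of the azide, N9 bears the formal negative charge, and N4, in the middle, bears the formal positive charge. As drawn, from left to right, this step is a [3,3]-sigmatropic shift of an allylic azide (Winstein rearrangement). The molecules on the two sides of this step are the same, though atoms have changed places: the step is degenerate.

Now we read the changes off the drawing. N9-C2 forms and N6-C1 breaks. C1-C5 rises to a double bond and C5-C2 drops to a single bond. We have questions for the transition state: how long are the two reacting bonds there, how far has each come, and where does the structure lie between reactant and product?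

Our yardsticks for length are N6-C1 measuring 1.47 Å at the reactant end of the path and N9-C2 measuring 1.47 Å at the product end of the path. Between them, the optimised structure shows 2.02 Å for N9-C2 and 2.02 Å for N6-C1 at the transition state. To say how far a bond has come we need a scale, and the bond orders are of Wiberg's kind, in the IAO basis and the charges are IAO charges, at B3LYP-D3(BJ)/def2-SVP. The calculation assigns N9-C2 with a bond order of 0.42 at the transition state and N6-C1 with a bond order of 0.41. Along the carbon frame we find C1-C5 with a bond order of 1.39 and C5-C2 with a bond order of 1.39. Within the azide we find N4-N9 with a bond order of 1.89 and N6-N4 with a bond order of 1.89. N9-C2 has made 43% of its change in bond order, and N6-C1 has made 57% of its change in bond order. On average the two forming and breaking bonds stand at 50% of their change in bond order.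

What happens to the charge on the two nitrogens at the ends of the azide? The path begins with N9 with a charge of -0.17 e at the reactant end of the path and N6 with a charge of -0.29 e. It reaches N9 with a charge of -0.27 e at the transition state and N6 with a charge of -0.27 e.

Where does this structure lie along the path? The saddle point is central, and the path has a single stage.

Now we come to the height of that point. Unless something else is named, an energy here is a free energy (low modes after Grimme, 1 atm) at ωB97M-V/def2-TZVP on geometries from B3LYP-D3(BJ)/def2-SVP in the gas phase and a barrier is counted from the reactant at its lowest located minimum. The calculation gives a barrier of 28.1 kcal/mol at ωB97M-V/def2-TZVP//B3LYP-D3(BJ)/def2-SVP in the gas phase, in free energy (low modes after Grimme, 1 atm), above the reactant at its lowest located minimum. Where does the step end? It ends with a reaction energy of 0.0 kcal/mol at ωB97M-V/def2-TZVP//B3LYP-D3(BJ)/def2-SVP in the gas phase, in free energy (low modes after Grimme, 1 atm), between the reactant and the product, each at its lowest located minimum.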